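`C=C/[CH:8]=[N+:7](\C)[CH2-:4].C[Se][CH:1]=[CH2:2]`

Look first at what sits on the reacting carbons. The dipole is the same in all four reactions: `C=C/[CH:8]=[N+:7](\C)[CH2-:4]`. Its C8 carries a vinyl group and one hydrogen, N7 carries a methyl group, and C4 is a methylene end with nothing else on it. The other partner is a terminal alkene with a methylene end at C2 and one group on C1, and that group is the one thing that changes. Nothing on the dipole side differs from member to member, and C1 keeps one hydrogen in every partner. Drawn out for the methylseleno member, the whole reaction is `C=C/[CH:8]=[N+:7](\C)[CH2-:4].C[Se][CH:1]=[CH2:2]>>C=C[C@@H:8]1[N:7](C)[CH2:4][CH2:2][C@H:1]1[Se]C`.

Two new bonds form, C8-C1 and C4-C2. The alkene bond C1-C2 drops to a single bond, and so does C8-N7, the double bond as drawn in the dipole. The atoms C8, N7, C4, C2 and C1 end up in one ring of five, with the vinyl group on C8, the methyl group on N7 and the varied group on C1. C1 and C8 are neighbours in that ring.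

As drawn, the four partners fall into two pairs. In the methylseleno member, `[CH2:2]=[CH:1][Se]C`, and the methoxy member, `[CH2:2]=[CH:1]OC`, a heteroatom stands directly on C1: selenium in the one and oxygen in the other, each carrying a methyl group. In the cyanomethyl member, `[CH2:2]=[CH:1]CC#N`, and the methoxymethyl member, `[CH2:2]=[CH:1]COC`, a methylene carbon stands on C1, and that carbon carries the cyano group or the methoxy group.

From the structures one would expect the electronic character of that group to set the order of the barriers. The forecaster reasoned that a high-lying orbital of the dipole would meet the empty orbital of the alkene. It reasoned that anything pulling electrons out of the alkene should ease the addition, and that anything pushing electrons into it should hinder the addition. The forecaster expected that the cyanomethyl member would be the easiest, because the inductive pull of the cyano group should lower the empty orbital. The forecaster expected that the methylseleno member would come second, because selenium should donate only weakly and should steady the partial charge at C1. The forecaster thought that the methoxymethyl member would come third, because its alkene would be close to unactivated with a weak pull from a remote oxygen. The forecaster argued that the methoxy member should have the highest barrier, because the oxygen lone pair should raise the empty orbital and make C2 richer in electrons for the attack of C4.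

Energies are given in electronic energy at ωB97M-V/def2-TZVP//B3LYP-D3(BJ)/def2-SVP in the gas phase and a barrier is counted from the separated molecules, unless something else is named. Each member's transition state is the exo one; the endo paths are not compared here. On the barriers of the four members, the blind forecast that the barriers would rise in the order the cyanomethyl member, the methylseleno member, the methoxymethyl member and the methoxy member does not hold: in rising order of the barrier in electronic energy above the separated molecules at ωB97M-V/def2-TZVP//B3LYP-D3(BJ)/def2-SVP in the gas phase: the cyanomethyl member, -4.1 kcal/mol; the methoxymethyl member, -1.6 kcal/mol; the methylseleno member, 0.1 kcal/mol; the methoxy member, 5.0 kcal/mol. Across the members the calculation spans a range of 9.1 kcal/mol between the lowest and the highest value of the barrier in electronic energy above the separated molecules at ωB97M-V/def2-TZVP//B3LYP-D3(BJ)/def2-SVP in the gas phase in the series. Beside that stands a range of 9.0 kcal/mol between the lowest and the highest value of the barrier in electronic energy above the separated molecules at B3LYP-D3(BJ)/def2-SVP in the gas phase in the series.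

Which other quantity changes from member to member along with the climb? Start with the reaction energy. In rising order of the reaction energy in electronic energy between the separate, relaxed molecules of the two sides at ωB97M-V/def2-TZVP//B3LYP-D3(BJ)/def2-SVP in the gas phase: the cyanomethyl member, -72.2 kcal/mol, and the methoxymethyl member, -72.2 kcal/mol, about the same; the methylseleno member, -69.6 kcal/mol; the methoxy member, -65.9 kcal/mol. Does the reaction energy go along with the barrier here? Among the four members, in every pair that differs in both, the lower barrier in electronic energy above the separated molecules at ωB97M-V/def2-TZVP//B3LYP-D3(BJ)/def2-SVP in the gas phase goes with the lower reaction energy between the separate, relaxed molecules of the two sides; in one further pair the barrier differs though the reaction energy does not.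

Next come the lengths of the new bonds at the transition state. In rising order of the length of C4-C2 at the transition state: the methoxy member, 2.27 Å; the methylseleno member, 2.31 Å; the cyanomethyl member, 2.36 Å, and the methoxymethyl member, 2.38 Å, about the same. Does that distance go along with the barrier? Among the four members, in every pair that differs in both, the lower barrier in electronic energy above the separated molecules at ωB97M-V/def2-TZVP//B3LYP-D3(BJ)/def2-SVP in the gas phase goes with the longer C4-C2 distance at the transition state; in one further pair the barrier differs though that distance does not.

The other new bond is C8-C1. In rising order of the length of C8-C1 at the transition state: the methoxy member, 2.46 Å; the methoxymethyl member, 2.54 Å, and the cyanomethyl member, 2.55 Å, and the methylseleno member, 2.57 Å, about the same. In the pair with a heteroatom on C1, C8-C1 at the transition state of the methylseleno member, 2.57 Å, is longer than C4-C2, 2.31 Å, and C8-C1 at the transition state of the methoxy member, 2.46 Å, is longer than C4-C2, 2.27 Å. In the pair with a methylene carbon on C1, C8-C1 at the transition state of the cyanomethyl member, 2.55 Å, is longer than C4-C2, 2.36 Å, and C8-C1 at the transition state of the methoxymethyl member, 2.54 Å, is longer than C4-C2, 2.38 Å.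

Bond orders come next. Bond orders are Wiberg bond orders in the IAO basis, at B3LYP-D3(BJ)/def2-SVP. For the bond between the vinyl-bearing carbon and C1, in rising order of the share of its change in bond order that C8-C1 has made at the transition state: the methoxymethyl member, 18%, and the cyanomethyl member, 19%, and the methylseleno member, 19%, about the same; the methoxy member, 25%. At the methylene ends the figures run member by member. C4-C2 has made 25% of its change in bond order at the transition state of the methoxymethyl member, and C4-C2 has made 27% of its change in bond order at the transition state of the cyanomethyl member. C4-C2 has made 30% of its change in bond order at the transition state of the methylseleno member, and C4-C2 has made 35% of its change in bond order at the transition state of the methoxy member. Read across the whole set, the transition state is early in all four members.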